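Bonds to make and to take down, by label, in `CCO[C:5](OCC)=[C:4]=O.C[C:2]#[CH:3]>>CCO[C:5]1(OCC)[C:4](=O)[C:2](C)=[CH:3]1`: C5-C3 and C4-C2 form, while C5-C4 and C2-C3 change order. The step drawn here, read from left to right, is a [2+2] cycloaddition of a ketene with an alkyne to a cyclobutenone.

Now the left side, one molecule at a time. The ketene is `CCO[C:5](=[C:4]=O)OCC`, diethoxyketene: C5 carries two ethoxy groups, each joined through its oxygen, and a double bond to C4, and C4 carries a double bond to the carbonyl oxygen. So C5 has three neighbours and C4 has two. The alkyne is `[CH:3]#[C:2]C`, propyne: C2 and C3 share the triple bond, C2 carries the methyl group, and C3 carries the one hydrogen of the alkyne end.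

The labels fix the pairing. C5, the carbon with the two ethoxy groups, bonds to C3, the hydrogen-bearing end of the alkyne. C4, the carbonyl carbon, bonds to C2, the methyl-bearing end. C5-C4 drops to a single bond. C2-C3 drops to a double bond. Nothing is cut outright, and no atom leaves: both reactants are neutral, with no formal charge drawn on either side, and the ethoxy groups, the methyl group and the carbon-oxygen double bond at C4 stay as drawn.

The product, `CCO[C:5]1(OCC)[C:4](=O)[C:2](C)=[CH:3]1`, has one new four-membered ring, built from two carbons of each molecule and closed by C5-C3 and C4-C2. C5 now bears both ethoxy groups on four single bonds, C4 is a ring ketone carbon, and C2, with its methyl group, shares the ring double bond with C3, which keeps its hydrogen.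

The geometries come from B3LYP-D3(BJ)/def2-SVP; the barriers, electronic energies in the gas phase, count from the separated molecules. +4.7 kcal/mol: by so much this step's barrier moves from B3LYP-D3(BJ)/def2-SVP, 8.9 kcal/mol, to ωB97M-V/def2-TZVP, 13.6 kcal/mol. Over 51 steps of the class, computed alike, that change has a median of +6.7 kcal/mol; its middle eight tenths run from +5.7 kcal/mol to +7.8 kcal/mol: this step lies under the lower end of that span. For a next step of this class computed alike: add the class's median to the barrier at B3LYP-D3(BJ)/def2-SVP and allow for 1.1 kcal/mol: in eight of ten or more of these steps the sum lay that near the barrier at ωB97M-V/def2-TZVP. For this step the sum is 15.6 kcal/mol and the barrier at ωB97M-V/def2-TZVP 13.6 kcal/mol: 2.0 kcal/mol apart, outside the allowance; without the median added the miss is 4.7 kcal/mol; this step is itself among the 51 steps counted.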